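Four bonds have to change in `N#CC[S:6](=O)CC#N.O=[N+]([O-])c1ccc([C:9](=[O:3])[O:5][OH:2])cc1>>N#CC[S:6](=O)(CC#N)=[O:2].O=[N+]([O-])c1ccc([C:9]([OH:3])=[O:5])cc1`: S6-O2 and H2-O3 form, O2-H2 and O2-O5 break. So O2 ends up on S6 and H2 ends up on O3. In the same step O5-C9 rises to a double bond and C9-O3 drops to a single bond. I count atoms to check this. The peracid gives away O2 and keeps O3, O5 and H2. The sulfur S6 starts with one oxygen and two methylene groups, each bearing a cyano group. It finishes with two oxygens and the same two methylene groups. The ring with its nitro group stands unchanged on both sides.

As drawn, from left to right, this step is an oxidation of a sulfoxide to a sulfone by a peracid. The barrier is computed for the neutral sulfoxide and the neutral peracid in the gas phase, so it gives no rate, and this step alone does not show how a sulfoxide compares with its sulfide.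

I have two questions. How high is the saddle point between these two sides? How far does that number differ from level to level?

The saddle point and the minima on both sides were optimised at B3LYP-D3(BJ)/def2-SVP. Every other level here is a single point on those geometries. The atoms stay where they are, and only the energy is evaluated anew.

I fix the convention now: unless the sentence names something else, read every energy as electronic energy at B3LYP-D3(BJ)/def2-SVP in the gas phase and every barrier as measured from the separated molecules.

I begin with the geometry's own level. The calculation gives a 10.8 kcal/mol barrier in electronic energy above the separated molecules at B3LYP-D3(BJ)/def2-SVP in the gas phase. For the step from left to right I get a reaction energy that comes to -50.3 kcal/mol in electronic energy between the separate, relaxed molecules of the two sides at B3LYP-D3(BJ)/def2-SVP in the gas phase.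

Now I hold one basis set and go through three functionals, one at a time.

The next single point yields a 15.0 kcal/mol barrier in electronic energy above the separated molecules at B3LYP/6-31G(d)//B3LYP-D3(BJ)/def2-SVP in the gas phase. Between the two sides it shows a reaction energy that comes to -51.0 kcal/mol in electronic energy between the separate, relaxed molecules of the two sides at B3LYP/6-31G(d)//B3LYP-D3(BJ)/def2-SVP in the gas phase. Set against B3LYP-D3(BJ)/def2-SVP, B3LYP/6-31G(d)//B3LYP-D3(BJ)/def2-SVP raises the barrier, counted from the separated molecules, by 4.2 kcal/mol; both barriers are in electronic energy in the gas phase.

On to the second functional. Here I find a 10.2 kcal/mol barrier in electronic energy above the separated molecules at B3LYP-D3(BJ)/6-31G(d)//B3LYP-D3(BJ)/def2-SVP in the gas phase. The two sides are separated by a reaction energy that comes to -51.9 kcal/mol in electronic energy between the separate, relaxed molecules of the two sides at B3LYP-D3(BJ)/6-31G(d)//B3LYP-D3(BJ)/def2-SVP in the gas phase. Set against B3LYP-D3(BJ)/def2-SVP, B3LYP-D3(BJ)/6-31G(d)//B3LYP-D3(BJ)/def2-SVP moves the barrier, counted from the separated molecules, by 0.6 kcal/mol: the two values count as about the same; both barriers are in electronic energy in the gas phase.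

Then the third functional. This single point returns a 25.1 kcal/mol barrier in electronic energy above the separated molecules at M06-2X/6-31G(d)//B3LYP-D3(BJ)/def2-SVP in the gas phase. The step as a whole comes with a reaction energy that comes to -54.3 kcal/mol in electronic energy between the separate, relaxed molecules of the two sides at M06-2X/6-31G(d)//B3LYP-D3(BJ)/def2-SVP in the gas phase. Set against B3LYP-D3(BJ)/def2-SVP, M06-2X/6-31G(d)//B3LYP-D3(BJ)/def2-SVP raises the barrier, counted from the separated molecules, by 14.3 kcal/mol; both barriers are in electronic energy in the gas phase.

Now I keep the functional of that last level and change the basis set. The same saddle point gives a 26.2 kcal/mol barrier in electronic energy above the separated molecules at M06-2X/def2-TZVP//B3LYP-D3(BJ)/def2-SVP in the gas phase. For the two sides I note a reaction energy that comes to -66.9 kcal/mol in electronic energy between the separate, relaxed molecules of the two sides at M06-2X/def2-TZVP//B3LYP-D3(BJ)/def2-SVP in the gas phase. Set against B3LYP-D3(BJ)/def2-SVP, M06-2X/def2-TZVP//B3LYP-D3(BJ)/def2-SVP raises the barrier, counted from the separated molecules, by 15.4 kcal/mol; both barriers are in electronic energy in the gas phase.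

One further functional remains, on that same basis set. The calculation arrives at a 22.2 kcal/mol barrier in electronic energy above the separated molecules at ωB97X-D/def2-TZVP//B3LYP-D3(BJ)/def2-SVP in the gas phase. Its counterpart for the two sides is a reaction energy that comes to -69.2 kcal/mol in electronic energy between the separate, relaxed molecules of the two sides at ωB97X-D/def2-TZVP//B3LYP-D3(BJ)/def2-SVP in the gas phase. Set against B3LYP-D3(BJ)/def2-SVP, ωB97X-D/def2-TZVP//B3LYP-D3(BJ)/def2-SVP raises the barrier, counted from the separated molecules, by 11.4 kcal/mol; both barriers are in electronic energy in the gas phase.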